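The reactant side is a single open chain, `[H]/[N:5]=[N:3]\C(C)C[CH:8](C)[OH:4]`: a diazene group with one hydrogen on its outer nitrogen sits on a methyl-bearing carbon, and one methylene link further along stands a secondary alcohol carbon with its own methyl group. On the product side, `CC(C[C:8](C)=[O:4])[NH:3][NH2:5]`, a ketone and a hydrazine group take these places. N3-H8 and N5-H4 form; C8-H8 and O4-H4 break. The reacting atoms form a ring of six at the transition state.

The IAO charges on the named atoms, at B3LYP-D3(BJ)/def2-SVP, in e, each at the reactant end of the path, at the transition state and at the product end: H8 0.10, 0.18, 0.24; C8 0.12, 0.20, 0.39; O4 -0.54, -0.46, -0.41; H4 0.34, 0.28, 0.22; N5 -0.24, -0.40, -0.45; N3 -0.10, -0.15, -0.31. N5 is the outer nitrogen of the diazene group, the one that already carries a hydrogen and has N3 as its only heavy neighbour; the largest shift toward negative charge among the named atoms on the way to the transition state is N5's: 0.16 e. By the transition state about half of the shift in charge on the named atoms has taken place.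

Bond by bond, the Wiberg order (IAO basis, at B3LYP-D3(BJ)/def2-SVP) at the reactant end of the path, the transition state, the product end: N3-H8 0.00, 0.56, 0.91; N5-H4 0.00, 0.31, 0.91; C8-H8 0.93, 0.34, 0.00; O4-H4 0.86, 0.58, 0.01; C8-O4 0.95, 1.21, 1.86; N3-N5 2.01, 1.38, 1.04. C8-H8 joins the alcohol carbon to its lone hydrogen, and O4-H4 is the bond within the hydroxyl group on that same carbon; at the transition state C8-H8, which breaks, has gone through 63% of its change in bond order, the most among the bonds that form or break, and O4-H4, which breaks, through 33%, the least. A synchronicity of 1 would mean that the bonds that form or break (N3-H8, N5-H4, C8-H8 and O4-H4) have all gone through the same share of their change in bond order at the transition state; it is 0.80, and the bonds that only change their order are not counted in it. Added up over the changing bonds that end at one atom, the Wiberg orders at the reactant end of the path, at the transition state and at the product end come to: N5 (N5-H4 and N3-N5): 2.01, 1.69, 1.95, lowest at the transition state.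

For the double hydrogen transfer from the alcohol end of the chain to the diazene group, the calculation finds a barrier in electronic energy above the minimum at the reactant end of the path at ωB97M-V/def2-TZVP//B3LYP-D3(BJ)/def2-SVP in the gas phase that comes to 52.7 kcal/mol.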